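What I look at in a drawing like this is what hangs on the atoms that are going to react: `C=CC[N+:3](=[CH2:2])[O-:8].CS[C:5]#[CH:7]>>C=CC[N:3]1[CH2:2][CH:7]=[C:5](SC)[O:8]1`. As drawn, from left to right, this step is a 1,3-dipolar cycloaddition of a nitrone to an alkyne.

On the left-hand partner, N3 carries an allyl group, a three-carbon chain with a carbon-carbon double bond at its end, attached to N3 through its methylene carbon. C2 is a bare methylene end, with two hydrogens and nothing else, joined to N3 by a double bond. O8 also sits on N3 and carries the formal negative charge, while N3 carries the formal positive charge. So the allyl group stands on the nitrogen between the two reacting ends of the nitrone, next to both C2 and O8. On the right-hand partner, C5 and C7 are joined by the triple bond at the end of the molecule. C7 bears one hydrogen. C5 bears a sulfur atom, and that sulfur bears a methyl group, so the sulfur stands directly on a reacting carbon.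

Now the bonds. Two bonds form in this step. C2-C7 is the new bond that joins the methylene end to the hydrogen-bearing alkyne carbon. O8-C5 is the new bond that joins the oxygen to the sulfur-bearing carbon. No bond breaks outright. C2-N3 drops to a single bond, and C7-C5 drops to a double bond. That double bond in the product has one hydrogen on C7, and both the sulfur and O8 on C5. Going round the product, the ring has five atoms: N3, C2, C7, C5 and O8. The formal charges on N3 and O8 are gone from the drawing. N3 keeps its allyl group, and the double bond at the end of that chain is drawn the same on both sides of the arrow. C2 keeps its two hydrogens and is now a methylene group in the ring. At the saddle point, the reacting atoms form a ring of five atoms.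

Energies are electronic, at B3LYP-D3(BJ)/def2-SVP in the gas phase, counted from the complex of the two partners; how far a bond has come means the share made of its change in Wiberg bond order between the path's two ends. 13.4 kcal/mol is the barrier, -43.1 kcal/mol the reaction energy. The saddle point has C2-C7 at 2.12 Å (bond order 0.37) and O8-C5 at 2.33 Å (bond order 0.24). The 223 steps of its class, computed alike, have a median of 31% for how far the two forming bonds have come at the saddle point, and eight of ten lie between 28% and 33%; here it is 30% on the mean: this step lies inside that span. Halved at the median of their reaction energies, -43.3 kcal/mol, these steps show a median of 29% at the saddle points of the more downhill half and of 32% in the other half: in this class the bonds have come less far at the saddle points of the more downhill steps; this step is of the less downhill half. Beside two other classes computed alike, from the most downhill on, each with its median reaction energy and the median of how far the bonds have come at its saddle points: this step's own class, 223 steps: -43.3 kcal/mol, 31%; 97 steps of the kind a transfer of two hydrogens from an amine borane to a carbonyl group: -15.3 kcal/mol, 38%; 71 steps of the kind a 1,3-dipolar cycloaddition of nitrous oxide to an alkene: +0.9 kcal/mol, 42%. On a next step of this step's class allow for 3 points to either side of the class's median: eight of ten or more of its steps lie within that; less far the more downhill that next step is. At the more reliable ωB97M-V/def2-TZVP the median reaction energy for the 1,3-dipolar cycloaddition of nitrous oxide to an alkene would be about -5 kcal/mol in place of +0.9 kcal/mol, so over half of the steps counted for it are downhill, not uphill.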